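What does this step make of its two starting molecules, and which bonds differ between its two sides? The step as drawn is `[N-:9]=[N+:1]=[O:7].CC(C)(C)OC(=O)[C:2](C)=[CH2:8]>>CC(C)(C)OC(=O)[C@@:2]1(C)[N:9]=[N:1][O:7][CH2:8]1`. The step drawn here, read from left to right, is a 1,3-dipolar cycloaddition of nitrous oxide to an alkene.

In the alkene `CC(C)(C)OC(=O)[C:2](C)=[CH2:8]`, the reacting carbons are C2 and C8. C2 carries a methyl group and a tert-butyl ester group, and C8 is a methylene end with two hydrogens. The other molecule, `[N-:9]=[N+:1]=[O:7]`, is a chain of three atoms, with a formal negative charge on the end atom N9 and a formal positive charge on the central atom N1; O7 is the other end of the chain. The product side is one molecule, `CC(C)(C)OC(=O)[C@@:2]1(C)[N:9]=[N:1][O:7][CH2:8]1`. Two bonds form: O7-C8, from the oxygen end to the methylene end, and N9-C2, from the nitrogen end to the carbon bearing the ester group. C8-C2 drops to a single bond, and O7-N1 drops to a single bond. The product ring holds five atoms: C2, N9, N1, O7 and C8. Both formal charges are gone on the product side. C2 is a stereocentre in the product, drawn as one of its two mirror forms.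

The two reaction energies told here are taken between the separate, relaxed molecules of the two sides, as the product side's energy less the reactant side's; the class is one in which two molecules become one; geometries, harmonic frequencies and energies are all computed at B3LYP-D3(BJ)/def2-SVP in the gas phase. A correction of +3.0 kcal/mol leads from this step's reaction energy of -4.1 kcal/mol in electronic energy to -1.1 kcal/mol with zero-point energy. Zero-point energy is what vibrations hold even at absolute zero; one molecule made from two has more vibrations than the two had together. Over all 22,029 computed steps in which two molecules become one, whatever their class, none larger than 28 non-hydrogen atoms, the corrections centre on a median of +4.5 kcal/mol, with four in five between +3.4 kcal/mol and +5.6 kcal/mol; so a step of no known class is estimated by its electronic reaction energy plus 4.5 kcal/mol, with 1.1 kcal/mol as the margin. That margin comes from the classes counted, most of them cycloadditions, and holds less often outside them. The 152 steps counted for this class have their median correction at +3.0 kcal/mol, and four in five of the corrections lie between +2.5 kcal/mol and +3.4 kcal/mol; the step told here stands inside that range. With the class known, add 3.0 kcal/mol to a further step's electronic reaction energy to get the one with zero-point energy, with a margin of 0.5 kcal/mol, as far as that range reaches from the median; the margins told here describe the correction's spread, not the reaction energy's accuracy. On this step the coarser rule gives 0.4 kcal/mol against -1.1 kcal/mol computed: 1.5 kcal/mol apart, outside the coarser rule's margin of 1.1 kcal/mol. With the class's median, -4.1 kcal/mol plus 3.0 kcal/mol, the estimate for this step, -1.1 kcal/mol, meets the computed value to the tenth; the nearer estimate is the class's.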